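`CC1=[N:9][CH2:7][CH2:4]NC1>>CC(CN[CH3:4])=[N+:9]=[CH-:7]`

Of the ring nitrogen that is doubly bonded to the methyl-bearing carbon, the two ring methylene carbons beyond it and the migrating hydrogen, whose charge changes most toward the positive side on the way to the transition state?

As drawn, a six-membered ring with one carbon-nitrogen double bond and one amine nitrogen opens to a chain that ends in a formally negative carbon beside a formally positive nitrogen. C4-C7 breaks, C7-H7 breaks, C4-H7 forms.

Reactant end of the path, transition state, product end: in that order, the named atoms' IAO charges, at B3LYP-D3(BJ)/def2-SVP, in e: N9 -0.29, -0.17, 0.00; C7 -0.13, -0.21, -0.23; H7 0.13, 0.16, 0.14; C4 -0.14, -0.23, -0.27.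

N9 is the imine nitrogen of the ring, bonded to the methyl-bearing carbon on one side and to C7 on the other, and on the way to the transition state N9 has become more positive by 0.12 e: the largest such shift among the named atoms. In the drawing N9 sits next to the C4-C7 bond, joined to its C7 end.

About half of the shift in charge on the named atoms is done by the transition state.

Once more in the order reactant end of the path, transition state, product end, the bonds that change have these Wiberg orders (IAO basis, at B3LYP-D3(BJ)/def2-SVP): C4-H7 0.00, 0.30, 0.95; C7-H7 0.94, 0.63, 0.00; C4-C7 1.00, 0.39, 0.00; C7-N9 1.02, 1.53, 2.04.

C4-C7 is the ring bond between the two neighbouring methylene carbons, and C4-H7 is the bond that turns C4 into the methyl group on the amine nitrogen; of the bonds that form or break, C4-C7, which breaks, has come furthest at the transition state, 61% of its change in bond order, and C4-H7, which forms, least, 32%.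

The synchronicity at the transition state is 0.78: it is counted only over the bonds that form or break (C4-H7, C7-H7 and C4-C7), not over those that only change their order, and 1 would mean that all of them have gone through the same share of their change in bond order.

For this ring opening with its hydrogen H7 passing from C7 to C4, the calculation gives a barrier of 86.5 kcal/mol in electronic energy above the minimum at the reactant end of the path at ωB97M-V/def2-TZVP//B3LYP-D3(BJ)/def2-SVP in the gas phase.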